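`CO[c:4]1o[cH:1][cH:6][cH:2]1.CC(C)OC[CH:8]=[O:5]`

I need two new bonds in this step, C1-C8 and C4-O5: `CO[c:4]1o[cH:1][cH:6][cH:2]1.CC(C)OC[CH:8]=[O:5]>>CO[C@:4]12O[C@H:1]([CH:6]=[CH:2]1)[C@@H:8](COC(C)C)[O:5]2`. Nothing is drawn as broken outright. As drawn, from left to right, this step is a hetero-Diels-Alder reaction of a diene with a heterodienophile.

I read the partners next. The five-membered ring carries the methoxy group on C4, and the ring oxygen links C4 to C1. These two carbons are the ends that take the new bonds. In the aldehyde, C8 is double-bonded to O5 and carries a methylene with the isopropoxy group. The rest is bookkeeping. C8-O5 drops to a single bond. C1-C6 drops to a single bond, C2-C4 drops to a single bond, and C6-C2 rises to a double bond. In the product, C4 holds the methoxy oxygen, the ring oxygen, O5 and C2. I commit to that picture.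

The saddle point and the minima on both sides were optimised at B3LYP-D3(BJ)/def2-SVP. At the saddle point the reacting atoms form a ring of six atoms, and the shape is exo. Every other level is a single point on those geometries. How high is the barrier? What does each other level do to it?

For the energies, the level is B3LYP-D3(BJ)/def2-SVP in the gas phase, the energies are given in electronic energy and a barrier is counted from the separated molecules, unless something else is named. I take the shifts before the barriers. I start with the basis set alone: in electronic energy in the gas phase, the change from B3LYP-D3(BJ)/def2-SVP to B3LYP-D3(BJ)/def2-TZVP//B3LYP-D3(BJ)/def2-SVP raises the barrier, counted from the separated molecules, by 4.4 kcal/mol. Now I swap the functional and the basis set: in electronic energy in the gas phase, the change from B3LYP-D3(BJ)/def2-SVP to ωB97X-D/6-311+G(d,p)//B3LYP-D3(BJ)/def2-SVP raises the barrier, counted from the separated molecules, by 3.7 kcal/mol. I keep that functional for the last case and take the other basis set: in electronic energy in the gas phase, the change from B3LYP-D3(BJ)/def2-SVP to ωB97X-D/def2-TZVP//B3LYP-D3(BJ)/def2-SVP raises the barrier, counted from the separated molecules, by 5.9 kcal/mol.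

Now I want the barriers themselves, in the same order. In the calculation, on the geometries optimised at B3LYP-D3(BJ)/def2-SVP, the saddle point's and those of the minima on both sides, the barrier in electronic energy above the separated molecules in the gas phase comes to 9.6 kcal/mol at B3LYP-D3(BJ)/def2-SVP, 14.0 kcal/mol at B3LYP-D3(BJ)/def2-TZVP, 13.3 kcal/mol at ωB97X-D/6-311+G(d,p) and 15.5 kcal/mol at ωB97X-D/def2-TZVP.

That leaves the other end of the path, with the separate molecules of each side set against each other. I begin at the geometry's own level, where the calculation has a -5.0 kcal/mol reaction energy at B3LYP-D3(BJ)/def2-SVP in the gas phase, in electronic energy, between the separate, relaxed molecules of the two sides. I move to the next name on my list and write down a 0.4 kcal/mol reaction energy at B3LYP-D3(BJ)/def2-TZVP//B3LYP-D3(BJ)/def2-SVP in the gas phase, in electronic energy, between the separate, relaxed molecules of the two sides. Then I note a -5.8 kcal/mol reaction energy at ωB97X-D/6-311+G(d,p)//B3LYP-D3(BJ)/def2-SVP in the gas phase, in electronic energy, between the separate, relaxed molecules of the two sides. My last entry is a -4.0 kcal/mol reaction energy at ωB97X-D/def2-TZVP//B3LYP-D3(BJ)/def2-SVP in the gas phase, in electronic energy, between the separate, relaxed molecules of the two sides.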